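Groups around the reacting atoms, as drawn: `CS[C:5]([O:3][CH2:9][CH:8]=[C:7](C)C)=[S:6]>>CS[C:5](=[O:3])[S:6][C:7](C)(C)[CH:8]=[CH2:9]`. C5 carries a methylthio group, a double bond to S6 and a single bond to O3. O3 is bonded to the methylene carbon C9, C9 to C8, a carbon with one hydrogen, and C8 is double-bonded to C7, which bears two methyl groups. The reactant is a thiocarbonyl compound whose oxygen holds an allylic chain of five carbons, with the two methyl groups at its far end. The reacting atoms are S6, C5, O3, C9, C8 and C7, and at the saddle point they form a ring of six atoms in a boat shape. S6-C7 forms and O3-C9 breaks in the same step. C5-O3 rises to a double bond and S6-C5 drops to a single bond. C9-C8 rises to a double bond and C8-C7 drops to a single bond. The product is a carbonyl compound: C5 now has O3 as its carbonyl oxygen and stands between two sulfur atoms, and C7 bears S6, its two methyl groups and a vinyl group made of C8 and C9.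

A card (a summary in numbers, counted over reactions of one class) of this reaction's class rests on 40 reactions that we have computed ourselves; each is, as drawn, a [3,3] rearrangement of an O-allylic thiono compound to the S-allylic thiolo compound, drawn as one step; all of them start from an O-allylic S-methyl xanthate, N,N-dimethylthionocarbamate, O-methyl thionocarbonate or thionoester, and bear on the allyl part no group, one group on the middle carbon, or two methyl groups on the carbon that bears oxygen or the far end carbon; where a reaction has more than one path, the card counts the one that passes through a boat-shaped saddle point. The setting: electronic energy, ωB97M-V/def2-TZVP//B3LYP-D3(BJ)/def2-SVP, the gas phase; a barrier is measured from the minimum at the reactant end of the path. The card's barriers: median 31.5 kcal/mol; eight in ten from 26.7 kcal/mol to 34.3 kcal/mol. Estimating each member by the median of all the others gives a mean absolute error of 2.1 kcal/mol, and 65% of the members come out within two kcal/mol. Estimated from the other members alone, this reaction's barrier is 31.5 kcal/mol. This reaction's calculated barrier is 29.7 kcal/mol. The range of eight in ten of the card's barriers has this one inside it. The estimate missed by 1.8 kcal/mol, too high; that is about as large as the card's mean error of 2.1 kcal/mol. At the saddle point, eight of ten of the card's reactions show S6-C7 at 2.43 Å to 2.67 Å; estimate 2.58 Å, calculation 2.71 Å; eight of ten of the card's reactions show O3-C9 at 1.83 Å to 1.94 Å; estimate 1.90 Å, calculation 1.98 Å.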